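`CC(=O)[C:5](C)(C)[C:1](=O)[N:2]=[N+:3]=[N-:9]`

The carbonyl carbon C1 of `CC(=O)[C:5](C)(C)[C:1](=O)[N:2]=[N+:3]=[N-:9]` sits between two groups: an azide chain that begins at N2, and the carbon C5, which bears two methyl groups and an acetyl group. The chain carries formal charges, plus on N3 and minus on N9, while N2 is neutral, joined to C1 by a single bond and to N3 by a double bond. No hydrogen sits on C5, C1 or any of the three nitrogens. The whole step as drawn is `CC(=O)[C:5](C)(C)[C:1](=O)[N:2]=[N+:3]=[N-:9]>>CC(=O)[C:5](C)(C)[N:2]=[C:1]=O.[N:3]#[N:9]`.

As drawn, from left to right, this step is a Curtius rearrangement.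

One molecule stands on the left, an acyl azide, and two stand on the right. Of these, `CC(=O)[C:5](C)(C)[N:2]=[C:1]=O` is an isocyanate, in which N2 carries C5 and C1, and C1 has double bonds to N2 and to its oxygen. The other, `[N:3]#[N:9]`, is dinitrogen, made up of N3 and N9. On the product side, C5-N2 forms. Two bonds are gone: C5-C1 breaks and N2-N3 breaks. C5 passes from C1 to N2. C1-N2 rises to a double bond. N3-N9, a double bond in the azide chain, is the triple bond of dinitrogen, and the formal charges on N3 and N9 are absent from the product side.

One set of geometries, optimised at B3LYP-D3(BJ)/def2-SVP, serves both levels; the comparison is of electronic energies in the gas phase; each reaction energy is taken between the separate, relaxed molecules of the two sides. This step's reaction energy reads -46.0 kcal/mol at B3LYP-D3(BJ)/def2-SVP and -55.9 kcal/mol at ωB97M-V/def2-TZVP; that is a shift of -9.9 kcal/mol. Within the class, over 224 counted steps, the median shift is -9.1 kcal/mol and eight of ten fall between -9.6 kcal/mol and -8.6 kcal/mol; this step is among those counted and lies under that span. For a further step of this class, take 9.1 kcal/mol off its reaction energy at B3LYP-D3(BJ)/def2-SVP to estimate the one at ωB97M-V/def2-TZVP, with a margin of 0.5 kcal/mol (how far the span above reaches from its median); what the margin covers is the shift's spread among the counted steps, not the error of either level. This step by the rule: -46.0 kcal/mol less 9.1 kcal/mol comes to -55.1 kcal/mol; the calculation at ωB97M-V/def2-TZVP has -55.9 kcal/mol, 0.8 kcal/mol away, outside the margin.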